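Let us take stock of what the forecaster could see, and what not. It had the two reactants, `[CH3:6][C:4]#[N:2]` and `C[CH:9](C)[CH2:5][OH:10]`, the three products, `C[CH2:9]C`, `[O:10]=[CH2:5]` and `[NH:2]=[C:4]=[CH2:6]`, and the bonds that change. It had no energy, no length and no bond order from any calculation.

Read the structures with me. In the nitrile, C6 carries H6 and is bonded to C4, which is triply bonded to N2. In the alcohol, C9 bears two methyl groups and is bonded to C5, C5 to O10, and O10 to H10. What has to change between the two sides? C6-H6 breaks and C9-H6 forms. O10-H10 breaks and H10-N2 forms. C9-C5 breaks. In the drawn products C5-O10 rises to a double bond, C6-C4 rises to a double bond, and the triple bond of the nitrile is drawn as a double bond. The reacting atoms form a ring of eight atoms at the transition state.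

Now the forecast. The forecaster reasoned that turning the nitrile into its cumulated isomer would cost energy, and that splitting the alcohol into an alkane and an aldehyde would cost some as well. It expected the products to lie well above the reactants. The forecaster argued that stretching a bond to hydrogen on a poorly acidic methyl group should be hard, and that cleaving a carbon-carbon bond and handing a hydroxyl hydrogen to a weakly basic nitrogen in the same arrangement should add to it. The forecaster thought that the branching at C9 would help slightly. A very high barrier was what it expected from all this. The forecaster concluded that the transition state should look like the products, since it expected these to lie so high. It pictured C6-H6 as substantially broken and C9-H6 as largely formed, and it guessed that H6 would sit somewhat closer to C9 than to C6. The transition state was expected to be late.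

The saddle point and the energies are the RGD1 data set's: electronic energies at B3LYP-D3/TZVP in the gas phase, each side as the set optimised it, each molecule on its own. The set assigned the saddle point to this reaction with a trained classifier and reports no path followed from it at a DFT level. Bond orders (Wiberg, IAO basis) and IAO charges are ours, at B3LYP-D3(BJ)/def2-SVP on the set's geometries.

Where does H6 sit at the saddle point? On the side of the alcohol carbon the optimised structure has C9-H6 at 1.27 Å at the transition state. The forecast of 1.40 Å for C9-H6 is 0.13 Å longer than the calculated value and counts as a hit. On the side of the nitrile's methyl carbon you find C6-H6 at 1.67 Å. For this second distance, the forecast of 1.45 Å for C6-H6 is 0.22 Å shorter than the calculated value.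

What about the other three bonds? The same geometry shows C9-C5 at 2.25 Å, O10-H10 at 1.03 Å and H10-N2 at 1.63 Å.

How far has each bond come in bond order? For the hydrogen that goes to carbon, C6-H6 has made 69% of its change in bond order, and C9-H6 has made 59% of its change in bond order. For the carbon-carbon bond of the alcohol, C9-C5 has made 66% of its change in bond order. Turn to the hydroxyl hydrogen, and you read that O10-H10 has made 26% of its change in bond order, while H10-N2 has made 21% of its change in bond order. Set the two halves of the ring side by side: at the transition state, C9-C5 is further along than O10-H10, and at the transition state, H10-N2 is less advanced than C6-H6. Over all five, the several forming and breaking bonds have made 48% of their change in bond order on average at the transition state. The spread among them is expressed by a synchronicity of 0.74 at the transition state. On the look of the saddle point as a whole, the blind forecast that the transition state would be late does not hold: this is a central transition state.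

How high do the products lie? Between the two sides stands a 40.3 kcal/mol reaction energy. For the way back there is a reverse barrier of 44.2 kcal/mol above the separate products. And the forward climb? It comes out as an 84.5 kcal/mol barrier above the separate reactants. Here the blind forecast of 75.0 kcal/mol for the barrier lies 9.5 kcal/mol under the calculated value. A second calculation, at the more reliable ωB97M-V/def2-TZVP//B3LYP-D3(BJ)/def2-SVP and with each molecule at its lowest located minimum, gives this step a forward barrier of 91.5 kcal/mol and a reaction energy of +45.1 kcal/mol.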